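One bond has to be made and one broken in `COC/[N:5]=[C:1](C)/[CH:4]=[C:8](/C)[O:2][C:9](C)=O>>COC[N:5](/[C:1](C)=[CH:4]\[C:8](C)=[O:2])[C:9](C)=O`: N5-C9 forms and O2-C9 breaks. As drawn, from left to right, this step is a 1,5-shift of an acyl group from oxygen to nitrogen.

The reactant is an open chain with no ring. Its reacting atoms run in the order N5, C1, C4, C8, O2, C9. N5 is an imine nitrogen: it carries a methoxymethyl group and a double bond to C1, and it bears no hydrogen. C1 carries a methyl group and a single bond to C4. C4 is the one reacting carbon with a hydrogen, and it is double-bonded to C8. C8 carries a methyl group of its own and O2. O2 is an enol oxygen, singly bonded to both C8 and C9. C9 is the carbonyl carbon of an acetyl group, with a methyl group and a doubly bonded oxygen, and neither of those two takes part in any bond change. The methoxymethyl group also stays as drawn on N5 on both sides of the arrow.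

The acetyl group is the one unit that changes partner: C9 is bonded to O2 on the left and to N5 on the right. Four bonds of the chain change order as drawn: N5-C1 drops to a single bond, C1-C4 rises to a double bond, C4-C8 drops to a single bond and C8-O2 rises to a double bond.

The product is again an open chain. New in it are the amide at N5, which now bears the methoxymethyl group, the acetyl group and C1, and the ketone at C8, with O2 as its carbonyl oxygen.

Both barriers count from the reactant at its lowest located minimum, at B3LYP-D3(BJ)/def2-SVP, with geometries and harmonic frequencies of that level, as an ideal gas at 298.15 K and 1 atm; in this class one molecule passes through the saddle point. The Gibbs free energy of activation is the electronic barrier plus the changes in zero-point energy and thermal enthalpy, plus the entropy term, which is minus the temperature times the change in entropy. This reaction's barrier: 4.6 kcal/mol in electronic energy, 6.2 kcal/mol in free energy; the correction is +1.6 kcal/mol. One molecule keeps its translation and nearly all its rotation: the entropy term alone comes to +2.4 kcal/mol. In the 96 reactions counted for this class the median correction is +2.0 kcal/mol, four in five from +1.2 kcal/mol to +2.5 kcal/mol; here it lies inside that range. What to try on a further reaction of the class: add 2.0 kcal/mol, allow a margin of 0.8 kcal/mol; at least four cases in five stayed inside that. For this reaction the sum is 6.6 kcal/mol, the computed barrier 6.2 kcal/mol: a gap of 0.4 kcal/mol, inside the margin.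

How often such an estimate holds was counted on some computed cases of the class; for further cases it may hold less often.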